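Every bond stays in place through this step, and both ends are drawn alike. The purine stays whole, and the naphthyl group stays on the imidazole ring. Here is the molecule: `c1ccc2cc(-c3nc4c(nc[n:4][c:6]4[NH:7][C:1](=[O:2])[CH3:5])[nH]3)ccc2c1`. I want to settle where my figures come from before I read anything. A neural network potential named OrbMol v2 yielded both energies and geometries.

Now I read the drawing. The ring carbon C6 carries N7. N7 also carries H7 and the acetyl group. In that group, C1 holds O2 and the methyl carbon C5. C6 has the ring nitrogen N4 as a neighbour, and the fused carbon of the imidazole ring beside it. The step is a turn around the bond from carbon to nitrogen in an N-aryl amide.

I mark C1-N7 as my axis. At its carbon end sit O2 and C5. At its nitrogen end sit H7 and C6. The methyl group rides along with C1. The naphthyl group sits at the far end of the purine, and I leave it out of my walk.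

The drawing leaves a few things open. Which group faces O2 at each end? What angles do I pass through at the top? Does C1-N7 stretch on the way up? Does N7 stay in one plane with its neighbours? Does the ring hold still against N7? And what does the crossing cost?

I take the sides first. At the outset H7 stands on the side of O2, and at the finish C6 does. The dihedral angle O2-C1-N7-H7 goes from about 15° at the outset to 74° at the top and to about 155° at the finish. At the top the torsion angle O2-C1-N7-C6 comes to -64°; it is about 180° at the outset and about 0° at the finish. At the top both groups on N7 lean toward O2, one on each face of the carbonyl plane.

I move to the bond lengths. C1-N7 is 1.39 Å at the outset, 1.46 Å at the top and 1.39 Å at the finish. C1-C5 runs from 1.50 Å at the outset to 1.49 Å at the top and to 1.51 Å at the finish. Then I look at the geometry around the nitrogen. The total of the bond angles around N7 goes from 358° at the outset to about 345° at the top and to 355° at the finish. The ring side is left. N7-C6 turns as well on the way. The departure from flat about N7-C6 passes from about 35° at the outset to about 30° at the top and to about 40° at the finish.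

OrbMol v2 stands in for ωB97M-V in def2-TZVPD. I have the shape at each point, and I turn to the energies. Barriers count from the starting form, in gas-phase electronic energy. The path crosses a saddle point 8.9 kcal/mol above the start. The barrier is that of one starting conformer. The step ends 1.2 kcal/mol above its start. The same crest stands as a barrier of 7.7 kcal/mol for the way back. Just one of the two paths over the top was followed.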